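Look at `C=C1[C-:2](C)[C@@H:4](O)[N+:9]1=C`, the starting structure of the first reaction, and then at `C/[N:11]=[NH+:5]/[CH2-:10]` and `N/[CH:3]=[CH:6]\N`, the starting structures of the second reaction.

Take the first reaction and walk round its molecule with me. What do you see? A ring of four atoms: a carbon that holds a methylene group outside the ring through a double bond, then C2, then C4, then N9, which closes the ring back to that carbon. C2 carries a methyl group and a formal negative charge. C4 carries a hydrogen and a hydroxyl group, and it is drawn as a stereocentre. N9 carries a formal positive charge and is joined by a double bond to another methylene group outside the ring. C2 and N9 are not bonded to each other. C4 stands between them on one side of the ring, the methylene-bearing carbon on the other. The molecule as a whole is neutral.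

Where does it go? To `C=C(/[C:2](C)=[CH:4]\O)[N:9]=C`. C4-N9 breaks, and with that the ring is open. C2-C4 rises to a double bond. What is there at the end that was not there at the start? An open chain with no formal charge on any atom. The hydroxyl group on C4 now stands on a carbon-carbon double bond. C2 keeps its methyl group. N9 keeps its double bond to its methylene group and its single bond to the carbon that was its ring neighbour. Count the double bonds in the chain and you find three, each parted from the next by a single bond.

Now the second reaction. One of its molecules is a chain of three atoms in a row: C10, N5, N11. C10 is a methylene end with a formal negative charge. N5 bears a hydrogen and a formal positive charge. N11 is joined to N5 by a double bond and carries a methyl group. And the partner? An alkene: C3 and C6 are joined by a double bond, each bears a hydrogen and an amino group, and the two amino groups are drawn cis to each other.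

The product is `C[N:11]1[CH:6](N)[CH:3](N)[CH2:10][NH:5]1`. Two bonds form: C3-C10 forms, and C6-N11 forms. C6-C3 drops to a single bond, and N11-N5 drops to a single bond. What is new at the end? A ring of five atoms, N11, C6, C3, C10 and N5, held by single bonds throughout and free of formal charges. The amino groups stand on the neighbouring ring carbons C6 and C3, the methyl group stays on N11, the hydrogen stays on N5. At the saddle point the reacting atoms form a ring of five atoms.

Where are the two alike, going by the drawings? Each begins with a formal negative charge on a carbon and a formal positive charge on a nitrogen, and each ends with neither. Each has a methyl group that takes no part. Where are they unlike? One opens a ring of four atoms, the other closes a ring of five. One bears a hydroxyl group, the other two amino groups. They share no molecule.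

How many molecules go in, and is a hydrogen among the atoms whose bonds form or break? In the calculation, two molecules go into the second reaction, one into the first reaction; in neither is a hydrogen among the atoms whose bonds form or break. Much else differs between them, and you have seen it in the drawings.

Next come the conventions, then the barriers. All barriers here stand at ωB97M-V/def2-TZVP on geometries from B3LYP-D3(BJ)/def2-SVP in the gas phase; the first reaction's barriers are counted from the minimum at the reactant end of the path, the second's from the separated molecules. The frequencies at B3LYP-D3(BJ)/def2-SVP give the zero-point and thermal terms; the temperature is 298.15 K. How high is each barrier, one kind of energy after the other? For the first reaction, in kcal/mol: 11.2 in electronic energy, 10.3 with zero-point energy, 10.1 as an enthalpy, 10.5 as a free energy (harmonic, 1 atm), 10.4 as a free energy (low modes after Grimme, 1 M). The barrier of the second reaction, kind by kind, in kcal/mol: 10.4 (electronic energy), 12.3 (with zero-point energy), 11.2 (enthalpy), 25.5 (free energy, harmonic, 1 atm), 23.5 (free energy, low modes after Grimme, 1 M).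

What happens between enthalpy and free energy? In the computed barriers, from enthalpy to free energy (harmonic, 1 atm) the second reaction's barrier shifts by +14.3 kcal/mol and the first reaction's by +0.4 kcal/mol; 13.9 kcal/mol lies between the two steps, and the higher one is the second reaction's. Where do these two steps stand among many other computed reactions? Among the 6,951 computed reactions from one molecule the step from enthalpy to free energy has a median of +0.4 kcal/mol and its first and last tenth at -0.7 kcal/mol and +1.7 kcal/mol: the first reaction's, +0.4 kcal/mol, lies between these two tenths. Among the 1,302 computed reactions from two molecules the step from enthalpy to free energy has a median of +12.4 kcal/mol and its first and last tenth at +10.4 kcal/mol and +14.0 kcal/mol: the second reaction's, +14.3 kcal/mol, lies above the last.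

The fifth kind of energy also moves to another standard state. What does that do? Moving the standard state from 1 atm to 1 M lowers the free-energy barrier by 1.9 kcal/mol at 298.15 K (RT ln 24.46) where two molecules become one saddle point, as in the second reaction, and leaves it as it is where one species goes in, as in the first reaction.

Now set the two reactions side by side at the two ends of the series. The calculation finds that in electronic energy the two barriers lie within 1.0 kcal/mol of each other; in free energy (low modes after Grimme, 1 M) the second reaction's is the higher by 13.1 kcal/mol. And among other pairs? As in 100 of 100 pairs of this kind, the reaction from two molecules has the higher step from enthalpy to free energy. Two molecules that move and turn freely become one structure at the saddle point; motions of whole molecules become vibrations, entropy is lost, and at 298.15 K that loss raises the free-energy barrier.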